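`O=[C:9]=[CH:5]Cl.CC(C)C=[C:4]=[O:2]`

To the forecaster, the two structures looked like a pair of cumulenes that would close to a four-membered lactone ring. The forecaster reasoned that C5 would be the nucleophilic terminal carbon and C4 the electrophilic central one. The carbon-carbon bond between them should form first, and the carbon-oxygen bond should trail behind it. So the closure would be formally concerted but very asynchronous. The forecaster pictured C5-C4 clearly on its way at the transition state and C9-O2 distinctly longer. The substituents were expected to work against an easy step. Chlorine on C5 should withdraw electron density inductively and weaken the nucleophilicity of that carbon. The isopropyl group should donate into C4 and lower its electrophilicity. Neither molecule would then play its preferred role, and the barrier should sit higher than for a polar, well-matched pairing. The forecaster assumed an energy release on closing the ring. The forecaster concluded that the transition state would be central because one bond would be advanced while the other would only be beginning.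

Now to the calculation, taking the structures as drawn. As drawn, from left to right, this step is a [2+2] cycloaddition of two ketenes to a 4-alkylidene beta-lactone (the diketene type). Partner A is `O=[C:9]=[CH:5]Cl`, which bears C5 and C9, and partner B is `CC(C)C=[C:4]=[O:2]`, which bears O2 and C4. The product as drawn holds a four-membered ring with an exocyclic carbon-carbon double bond, a ring oxygen and a ring carbonyl group. Chlorine stays on the ring carbon C5, and the isopropyl group stays on the exocyclic carbon that hangs from C4. C5-C4 forms and C9-O2 forms, while C5-C9 drops to a single bond and C4-O2 drops to a single bond.

Geometry of the saddle point comes before any energy. Take the new carbon-carbon bond: the optimised structure has C5-C4 measuring 1.83 Å at the transition state. The forecast of 2.05 Å for C5-C4 is 0.22 Å longer than the calculated value. The new carbon-oxygen contact is next, with C9-O2 measuring 2.44 Å. The forecast of 2.55 Å for C9-O2 is 0.11 Å longer than the calculated value and counts as a hit. For scale, compare C5-C4 measuring 1.51 Å at the product end of the path and C9-O2 measuring 1.39 Å.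

Bonds next. The charges are IAO charges and the bond orders are of Wiberg's kind, in the IAO basis, at B3LYP-D3(BJ)/def2-SVP. The saddle point carries C5-C4 with a bond order of 0.51 at the transition state and C9-O2 with a bond order of 0.12. The other two ring bonds show C5-C9 with a bond order of 1.28 and C4-O2 with a bond order of 1.54. Expressed as progress, C5-C4 has covered 51% of the way to its product bond order, and C9-O2 has covered 12% of the way to its product bond order. The two forming bonds have made 32% of their change in bond order on average. The blind forecast that the transition state would be central does not hold: the saddle point is early. Along the path C9-O2 lags behind C5-C4.

Now the flow of charge between the two molecules. Partner A has given up 0.33 e of charge at the transition state, and partner B has taken up 0.33 e of charge at the transition state. Worth writing down atom by atom: the path opens with O2 with a charge of -0.29 e at the reactant end of the path and carries on to O2 with a charge of -0.48 e at the transition state. For the chlorine-bearing carbon, the same two points give C5 with a charge of -0.37 e at the reactant end of the path and C5 with a charge of -0.25 e at the transition state. Among the frontier orbitals, the gap from the HOMO of partner B to the LUMO of partner A at B3LYP-D3(BJ)/def2-SVP, 4.1 eV, is smaller than the gap from the HOMO of partner A to the LUMO of partner B at B3LYP-D3(BJ)/def2-SVP, 5.6 eV.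

Energies last, and they need a convention. The level is ωB97X-D/def2-TZVP//B3LYP-D3(BJ)/def2-SVP in the gas phase and the energies are given in electronic energy, unless something else is named; a barrier is counted from the separated molecules. Over the whole step, the calculation arrives at a reaction energy in electronic energy between the separate, relaxed molecules of the two sides at ωB97X-D/def2-TZVP//B3LYP-D3(BJ)/def2-SVP in the gas phase that comes to -32.9 kcal/mol. Getting both molecules into their saddle-point shapes costs energy. The electronic distortion energy of partner B at B3LYP-D3(BJ)/def2-SVP in the gas phase, 18.0 kcal/mol, is larger than that of partner A, 8.9 kcal/mol. Against that stands an electronic interaction energy of -10.8 kcal/mol between the two distorted partners at the transition state at B3LYP-D3(BJ)/def2-SVP in the gas phase. The climb itself appears first as a barrier of 16.0 kcal/mol in electronic energy above the separated molecules at B3LYP-D3(BJ)/def2-SVP in the gas phase. My reference figure for these notes is a barrier of 19.8 kcal/mol in electronic energy above the separated molecules at ωB97X-D/def2-TZVP//B3LYP-D3(BJ)/def2-SVP in the gas phase. The blind forecast of 28.0 kcal/mol for the barrier in electronic energy above the separated molecules at ωB97X-D/def2-TZVP//B3LYP-D3(BJ)/def2-SVP in the gas phase lies 8.2 kcal/mol over the calculated value.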